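A: Look at the groups on the reacting atoms in `C[S:8][O:3][C:9]1([C:1]#[C:5]C2OCCO2)CCC1>>C[S@@:8](=[O:3])[C:5](C1OCCO1)=[C:1]=[C:9]1CCC1`. On the left, S8 carries a methyl group and is bonded to O3. O3 is bonded to C9, a carbon of a four-membered ring. C9 also carries C1, and C1 and C5 are the two carbons of the triple bond. C5 bears a five-membered ring with two oxygens.

B: And on the right?

A: S8 now carries O3 and C5, and C5, C1 and C9 form a chain of two double bonds that ends in the four-membered ring. One bond forms, C5-S8, and one breaks, C9-O3. O3-S8 rises to a double bond, C1-C9 rises to a double bond, and C5-C1, a triple bond on the left, is a double bond on the right.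

B: What is the name of the step?

A: As drawn, from left to right, this step is a [2,3]-sigmatropic rearrangement of a propargylic sulfenate to an allenyl sulfoxide.

B: Where do the structures come from?

A: The saddle point, where the reacting atoms form a ring of five atoms, and the minima on both sides were optimised at B3LYP-D3(BJ)/def2-SVP. Every other level is a single point on those geometries.

B: Then two questions stay open. How high is this saddle point at each level? And does the reaction energy keep one sign from level to level?

A: Here the level is B3LYP-D3(BJ)/def2-SVP in the gas phase, energies are told in electronic energy and a barrier is measured from the reactant at its lowest located minimum, save where something else is named.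

B: Give me the shifts before any barrier. What does a new basis set on the same functional do?

A: In electronic energy in the gas phase, the change from B3LYP-D3(BJ)/def2-SVP to B3LYP-D3(BJ)/def2-TZVP//B3LYP-D3(BJ)/def2-SVP lowers the barrier, counted from the reactant at its lowest located minimum, by 5.6 kcal/mol.

B: Now a new functional, with M06-2X/6-31G(d).

A: In electronic energy in the gas phase, the change from B3LYP-D3(BJ)/def2-SVP to M06-2X/6-31G(d)//B3LYP-D3(BJ)/def2-SVP raises the barrier, counted from the reactant at its lowest located minimum, by 4.9 kcal/mol.

B: That functional on the other basis set?

A: In electronic energy in the gas phase, the change from B3LYP-D3(BJ)/def2-SVP to M06-2X/def2-TZVP//B3LYP-D3(BJ)/def2-SVP raises the barrier, counted from the reactant at its lowest located minimum, by 1.2 kcal/mol.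

B: And the remaining functional?

A: In electronic energy in the gas phase, the change from B3LYP-D3(BJ)/def2-SVP to ωB97M-V/def2-TZVP//B3LYP-D3(BJ)/def2-SVP lowers the barrier, counted from the reactant at its lowest located minimum, by 1.9 kcal/mol.

B: Now the barriers themselves, in the same order.

A: Level after level on the same structures (the saddle point and the minima on both sides, from B3LYP-D3(BJ)/def2-SVP), the barrier in electronic energy above the reactant at its lowest located minimum in the gas phase reads 19.9 kcal/mol at B3LYP-D3(BJ)/def2-SVP, 14.3 kcal/mol at B3LYP-D3(BJ)/def2-TZVP, 24.8 kcal/mol at M06-2X/6-31G(d), 21.1 kcal/mol at M06-2X/def2-TZVP and 18.0 kcal/mol at ωB97M-V/def2-TZVP.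

B: Turn to the product, `C[S@@](=O)C(=C=C1CCC1)C1OCCO1`, and take the levels once more in that order. Where does the step start?

A: The calculation begins with a 7.0 kcal/mol reaction energy in electronic energy between the reactant and the product, each at its lowest located minimum at B3LYP-D3(BJ)/def2-SVP in the gas phase. Next comes a -6.0 kcal/mol reaction energy in electronic energy between the reactant and the product, each at its lowest located minimum at B3LYP-D3(BJ)/def2-TZVP//B3LYP-D3(BJ)/def2-SVP in the gas phase.

B: And the remaining three?

A: Here stands an 11.4 kcal/mol reaction energy in electronic energy between the reactant and the product, each at its lowest located minimum at M06-2X/6-31G(d)//B3LYP-D3(BJ)/def2-SVP in the gas phase. Beside it stands a 1.7 kcal/mol reaction energy in electronic energy between the reactant and the product, each at its lowest located minimum at M06-2X/def2-TZVP//B3LYP-D3(BJ)/def2-SVP in the gas phase. The series closes with a -0.6 kcal/mol reaction energy in electronic energy between the reactant and the product, each at its lowest located minimum at ωB97M-V/def2-TZVP//B3LYP-D3(BJ)/def2-SVP in the gas phase.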